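As drawn in `[CH:6]#[C:2][C@@H:1]([O:9][CH:5]=[CH2:8])c1cccnc1`, C1 is a stereocentre carrying one hydrogen, a pyridine ring, the alkyne carbon C2 and the ether oxygen O9. The pyridine ring is attached through a ring carbon with one carbon between it and the ring nitrogen. C2 is triple-bonded to C6, the alkyne end carrying a hydrogen. On the other side of O9 sits a vinyl group: C5 carries one hydrogen and is double-bonded to C8, a methylene end. The reaction as drawn: `c1cncc([C@@H:1]([C:2]#[CH:6])[O:9][CH:5]=[CH2:8])c1>>c1cncc([CH:1]=[C:2]=[CH:6][CH2:8][CH:5]=[O:9])c1`. The step drawn here, read from left to right, is a propargyl Claisen-type [3,3]-sigmatropic rearrangement to an allene.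

Read along the chain, the reacting atoms are C6, C2, C1, O9, C5 and C8, with an unsaturated unit at each end. At the saddle point these six reacting atoms form a ring. C8-C6 is the new bond, joining the methylene end to the alkyne end that carries the hydrogen. O9-C1 breaks, which takes the oxygen off the carbon bearing the pyridine ring. The other four bonds change order: C5-O9 rises to a double bond, C8-C5 drops to a single bond, C1-C2 rises to a double bond, and C2-C6 drops to a double bond.

New in `[O:9]=[CH:5][CH2:8][CH:6]=[C:2]=[CH:1]c1cccnc1` are an allene over C1, C2 and C6, with C2 in the middle, and an aldehyde at C5. C1 is now an allene end bearing its hydrogen and the pyridine ring, and the product is drawn with no stereo mark. C6 is the other allene end, and it now bears C8, the methylene linking it to the aldehyde carbon.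

The geometries come from B3LYP-D3(BJ)/def2-SVP; the barriers, electronic energies in the gas phase, count from the reactant at its lowest located minimum. This step's barrier reads 24.0 kcal/mol at B3LYP-D3(BJ)/def2-SVP and 30.5 kcal/mol at ωB97M-V/def2-TZVP, a move by +6.5 kcal/mol. For that change the class's median is +4.7 kcal/mol over 112 steps computed alike; eight of ten lie between +4.0 kcal/mol and +6.5 kcal/mol; this step lies at the upper edge of that span. For a next step of this class computed alike: add the class's median to the barrier at B3LYP-D3(BJ)/def2-SVP and allow for 1.8 kcal/mol: in eight of ten or more of these steps the sum lay that near the barrier at ωB97M-V/def2-TZVP. For this step the sum is 28.7 kcal/mol and the barrier at ωB97M-V/def2-TZVP 30.5 kcal/mol: 1.8 kcal/mol apart, within the allowance; without the median added the miss is 6.5 kcal/mol; this step is itself among the 112 steps counted.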